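`CC(C)[C:8]([C:10](C)=[O:4])=[C:1]=[O:7].C[CH:5]=[O:6]`

Two new bonds have to be made, O4-C5 and C1-O6, in the reaction `CC(C)[C:8]([C:10](C)=[O:4])=[C:1]=[O:7].C[CH:5]=[O:6]>>CC(C)[C:8]1=[C:10](C)[O:4][C@H:5](C)[O:6][C:1]1=[O:7]`. The step drawn here, read from left to right, is a [4+2] cycloaddition of an alpha-oxoketene with a carbonyl compound to a 1,3-dioxin-4-one.

The left-hand partner, `C[C:10](=[O:4])[C:8](=[C:1]=[O:7])C(C)C`, is a ketene: C1 is doubly bonded to both O7 and C8. Beyond that double bond, C8 carries two substituents, an isopropyl group and an acetyl group. The carbonyl carbon of that acetyl group is C10, which bears a methyl group and has O4 as its oxygen. The right-hand partner, `C[CH:5]=[O:6]`, is acetaldehyde: C5 is its carbonyl carbon, O6 is its oxygen, and C5 bears a methyl group and a hydrogen. The ketene thus offers a chain of four atoms, running O4, C10, C8, C1, and the aldehyde offers the two atoms C5 and O6, which bridge the ends of that chain.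

O4 becomes bonded to C5, and C1 becomes bonded to O6. Nothing has to break outright, and no atom leaves. The changes among the drawn double bonds are these: O4-C10 drops to a single bond, C8-C1 drops to a single bond, and C5-O6 drops to a single bond. C10-C8, a single bond in the ketene, rises to a double bond. O7 remains a carbonyl oxygen on C1 in the drawn product.

The product, `C[C:10]1=[C:8](C(C)C)[C:1](=[O:7])[O:6][C@@H:5](C)[O:4]1`, has a ring of six atoms, which run C8, C10, O4, C5, O6, C1 in that order. In this ring, C8 holds the isopropyl group and C10 holds the methyl group, and these two carbons are now doubly bonded to each other. C5 stands between the ring oxygens O4 and O6, keeps its methyl group and its hydrogen, and is drawn as a stereocentre with one configuration. C1 stands between O6 and C8 and carries O7. The groups at the reacting atoms are the methyl group on C5 itself, the methyl group on C10, next to O4, and the isopropyl group on C8, next to C1.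

A bond's progress is the share made of its change in Wiberg bond order from end to end of the path; the energies, electronic, in the gas phase, at B3LYP-D3(BJ)/def2-SVP, count from the complex of the two partners. The barrier comes to 8.7 kcal/mol, the reaction energy to -27.7 kcal/mol. The saddle point has O4-C5 at 2.25 Å (bond order 0.13) and C1-O6 at 2.09 Å (bond order 0.21). There the two forming bonds have come 17% of their way on the mean; in its class, 136 steps computed alike, the median is 24% and eight of ten lie between 19% and 32%: this step lies under the lower end of that span. Up to a reaction energy of -22.6 kcal/mol, their median, these steps make up the more downhill half, with saddle points at a median of 22%; the other half at 27%: in this class the bonds have come less far at the saddle points of the more downhill steps; this step is of the more downhill half. Three classes computed alike, in the order of their median reaction energies, each with that median and with the median of how far the bonds have come at its saddle points: a reduction of a carbonyl group by a borane (hydride from boron to carbon), 143 steps: -41.0 kcal/mol, 31%; this step's class, 136 steps: -22.6 kcal/mol, 24%; a [2,3]-sigmatropic rearrangement of a propargylic sulfenate to an allenyl sulfoxide, 72 steps: +4.1 kcal/mol, 50%. Within 8 points of the median of this step's class: there lie eight of ten or more of its steps, and so much a next step of the class has to allow for; less far the more downhill that next step is. At the more reliable ωB97M-V/def2-TZVP the median reaction energy for the [2,3]-sigmatropic rearrangement of a propargylic sulfenate to an allenyl sulfoxide would be about -4 kcal/mol in place of +4.1 kcal/mol, so over half of the steps counted for it are downhill, not uphill.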